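The ring of atoms in which the bonds change has four members at the saddle point of the reaction `N[C:4](CN1C[CH2:8]1)=[O:3]>>N[C@@:4]1([OH:3])CN2C[C@H:8]21`. Sorted by what happens to the bonds, this step stands with steps that start from one molecule, from two public data sets, recomputed at one level, in which likewise a carbon-carbon bond forms, a hydrogen-oxygen bond forms, a carbon-hydrogen bond breaks and a carbon-oxygen double bond becomes a single bond. In the steps of one class the same bonds change and the same ones share an atom; the members have at most 10 non-hydrogen atoms. The reactant is a primary amide. Its carbonyl carbon C4 bears O3, an amino group and a methylene group, and that methylene group is bonded to the nitrogen of an aziridine, a three-membered ring of that nitrogen and two carbons. C8 is one of these two ring carbons and carries two hydrogens, of which H8 is one. In the reactant C4 and C8 are joined through the methylene group and the ring nitrogen. The reacting atoms are C4, O3, H8 and C8. The C8-H8 bond breaks and the O3-H8 bond forms. The new C4-C8 bond forms, and C4-O3 drops to a single bond. The product is a fused bicycle: a new four-membered ring of C4, the methylene group, the nitrogen and C8 shares the bond between that nitrogen and C8 with the aziridine. C4 now bears a hydroxyl group and the amino group, and C8 bears one hydrogen. In this class one molecule passes through the saddle point; level, geometries and harmonic frequencies: B3LYP-D3(BJ)/def2-SVP, gas phase; both barriers count from the minimum at the reactant end of the path. The energy that vibrations keep at absolute zero, the zero-point energy, differs between starting point and saddle point: that difference is added to the electronic barrier. For this step the calculation gives 80.9 kcal/mol in electronic energy and 78.3 kcal/mol with zero-point energy: its correction is -2.6 kcal/mol. -3.5 kcal/mol is the median correction over 96 of the class's steps, and -4.5 kcal/mol to -2.6 kcal/mol holds four in five of them; the step told here lies at the upper end of that range. A margin of 1.0 kcal/mol around the electronic barrier less 3.5 kcal/mol took in at least four in five of these steps: keep it for a further step. Here: 80.9 kcal/mol less 3.5 kcal/mol leaves 77.4 kcal/mol, against 78.3 kcal/mol computed: 0.9 kcal/mol apart, inside the margin.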